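`CO[B:1](OC)[CH2:3][C:7]#[C:8]CC#N.FC[CH:2]=[O:9]`

Let us stand at the board and read what is drawn. B1 is a boron atom with two methoxy groups on it, and its third bond goes to the methylene carbon C3. Next to C3 stands C7, and C7 is joined to C8 by a triple bond. C8 carries a methylene group that in turn bears the cyano group. The other partner is an aldehyde: C2 has its double bond to O9, one hydrogen and a fluoromethyl group. Written out, the step is `CO[B:1](OC)[CH2:3][C:7]#[C:8]CC#N.FC[CH:2]=[O:9]>>CO[B:1](OC)[O:9][C@H:2](CF)[C:8](CC#N)=[C:7]=[CH2:3]`.

As drawn, from left to right, this step is a propargylboration of an aldehyde, in which the far end of the triple bond takes the carbonyl carbon over a ring of six.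

Reading the two sides against each other, we see that C8-C2 forms, B1-O9 forms and C3-B1 breaks. O9-C2 drops to a single bond. C7-C3 rises to a double bond. C8-C7 is a triple bond on the left and a double bond on the right, and on the right C8, C7 and C3 stand in a row joined by two double bonds. On that side C2 carries O9, C8, the fluoromethyl group and one hydrogen, while B1 keeps both methoxy groups and has O9 as its third partner.

What stays open is how the path runs through these changes, and we follow it from the reactant end to the product end. Two conventions come in here. Here the level is B3LYP-D3(BJ)/def2-SVP in the gas phase, energies are told in electronic energy and a barrier is measured from the complex of the two partners, save where something else is named. By bond order is meant the Wiberg bond order in the IAO basis, by charge the IAO charge.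

Our eyes go to three pairs of atoms: B1 and O9, C8 and C2, C3 and B1. At 24% of the stretch of the path in which the bonds change, the electronic energy at B3LYP-D3(BJ)/def2-SVP in the gas phase is 8.3 kcal/mol above the complex of the two partners, with C8-C2 at 2.67 Å (bond order 0.06), B1-O9 at 1.89 Å (0.35), C3-B1 at 1.65 Å (0.84).

Where does the transition state lie on that stretch? The transition state lies at 51% of the stretch of the path in which the bonds change.

How high does it stand? The calculation finds a barrier of 12.2 kcal/mol above the complex of the two partners, in electronic energy at B3LYP-D3(BJ)/def2-SVP in the gas phase. Beside it stands a barrier of 15.6 kcal/mol above the complex of the two partners, in electronic energy at ωB97M-V/def2-TZVP//B3LYP-D3(BJ)/def2-SVP in the gas phase.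

How far have the three drawn bonds come at the transition state? The three forming and breaking bonds have made 39% of their change in bond order at the transition state, on average: by that measure (under 40% early, over 60% late) it is early; where it lies on the way, in per cent of the stretch, is another measure.

Do B1-O9 and C3-B1 change together, or one after the other? Along the path C3-B1 lags behind B1-O9. The path runs in one stage.

Now we turn to the same three pairs of atoms once more, with our eyes on C3 and B1. At 99% of the stretch of the path in which the bonds change, the electronic energy at B3LYP-D3(BJ)/def2-SVP in the gas phase is 19.3 kcal/mol below the complex of the two partners, with C8-C2 at 1.56 Å (bond order 0.92), B1-O9 at 1.39 Å (1.06), C3-B1 at 2.39 Å (0.10). The point at 99% of that stretch is not the path's end: its energy stands 18.4 kcal/mol above the minimum at the product end of the path. For the step as a whole the calculation gives a -37.7 kcal/mol reaction energy between the minima at the two ends of the path, in electronic energy at B3LYP-D3(BJ)/def2-SVP in the gas phase.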